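Student: When `C[N-:4][N+:1]#[C:5]C(F)(F)F` meets `C/[CH:9]=[CH:8]/C`, how does the ring close, and where along the way is the top of the climb?

Tutor: Begin with the bonds that have to be made. Two new bonds are needed, and the drawn structures break none outright. C5-C9 forms between the carbon that bears the trifluoromethyl group and one alkene carbon. N4-C8 forms between the nitrogen that bears the methyl group and the formal negative charge, and the other alkene carbon. With labels, the two starting molecules are `C[N-:4][N+:1]#[C:5]C(F)(F)F` and `C/[CH:9]=[CH:8]/C`, and the product is `C[N:4]1[N:1]=[C:5](C(F)(F)F)[C@@H:9](C)[C@@H:8]1C`.

Now read what else the drawing demands. In the starting material C5 and N1 share a triple bond; in the product C5-N1 drops to a double bond. The alkene bond C9-C8 drops to a single bond. N1 carries a formal positive charge at the start, and in the product neither nitrogen carries a formal charge. The product holds a ring of five atoms: N4, N1, C5, C9 and C8. The two methyl groups of the alkene stay on C9 and C8, and each of these carbons becomes a stereocentre.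

That leaves three questions which the drawing cannot settle. How high is the climb? Where on the path does the top lie? Do the two new bonds close side by side, or one after the other?

Two conventions are needed for what comes next. On energies, barriers are counted from the complex of the two partners; unless something else is named they are given in electronic energy, in the gas phase, at B3LYP-D3(BJ)/def2-SVP. On the bonds, charges are IAO charges and bond orders are Wiberg bond orders in the IAO basis.

Take the height of the climb. The computed path passes over a barrier in electronic energy above the complex of the two partners at B3LYP-D3(BJ)/def2-SVP in the gas phase that comes to 8.7 kcal/mol. A single-point energy on the same geometry yields a barrier in electronic energy above the complex of the two partners at ωB97M-V/def2-TZVP//B3LYP-D3(BJ)/def2-SVP in the gas phase that comes to 11.4 kcal/mol.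

Where does that top lie? In the calculation, the transition state comes at 24% of the stretch of the path in which the bonds change. It is worth looking at the molecule right beside this place, and the things to look at are the two gaps that must close, from C5 to C9 and from N4 to C8, each with its bond order. There, 25% into the stretch of the path in which the bonds change, the electronic energy at B3LYP-D3(BJ)/def2-SVP in the gas phase stands at 8.7 kcal/mol above the complex of the two partners; C5-C9 is 2.22 Å long (bond order 0.27), N4-C8 is 2.62 Å long (0.16).

Keep those two distances and two bond orders in mind, and walk on to the product end of the stretch. Look at the same two contacts again, and at the energy. There, 99% into that stretch the energy stands at -43.4 kcal/mol; C5-C9 is 1.53 Å long (bond order 0.97), N4-C8 is 1.65 Å long (0.88).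

Set the two places next to each other yourself, bond by bond, and see what each contact has done in between.

The remaining question is the sequence of the two closures. As for that, along the path C5-C9 changes before N4-C8.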